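The structures stand at the start: `C[C:8]#[N+:5][C-:9](C#N)[CH:4]=[C:6](C)[CH3:10]>>C/[CH:8]=[N:5]/[C:9](C#N)=[CH:4]\[C:6](C)=[CH2:10]`. On the left, a methyl group sits on C8, a cyano group sits on C9, and C6, at the far end of the vinyl group, bears two methyl groups, one of which is C10 with its hydrogen H10. The step drawn here, read from left to right, is a [1,6] shift of hydrogen from a methyl group, cis to the dipole on the far carbon of the vinyl group, to the nitrile carbon of a C-vinyl nitrile ylide, giving a 2-azatriene. Each side holds one molecule, and both molecules are made of the same atoms. The molecule on the left carries formal charges, plus on N5 and minus on C9, and its N5-C8 bond is drawn triple. C8 carries no hydrogen in this molecule. The molecule on the right carries no formal charge, and its chain of reacting atoms has three double bonds, each drawn between a different pair of atoms. One bond is new on the product side: H10-C8, which gives C8 its single hydrogen. One bond is gone: H10-C10, so the methyl carbon C10 of the left side is a methylene end on the right. The other drawn changes lie in the chain between these two carbons. C6-C4 drops to a single bond. C4-C9 rises to a double bond, and C10-C6 rises to a double bond. N5-C8 is drawn double on the right, with N5 as an imine nitrogen. A reaction energy here is the product side's energy less the reactant side's, taken between the reactant and the product, each at its lowest located minimum; in this class one molecule becomes another; everything here is at B3LYP-D3(BJ)/def2-SVP in the gas phase, the geometries and harmonic frequencies too; 298.15 K, every species an ideal gas at 1 atm; the entropy term means minus the temperature times the entropy of the product side less that of the reactant side, so lost entropy shows as a plus. In electronic energy the reaction energy is -22.9 kcal/mol, in free energy -20.4 kcal/mol: this step's correction comes to +2.5 kcal/mol. This correction is made of +0.4 kcal/mol in zero-point energy and thermal enthalpy and +2.1 kcal/mol in the entropy term. Class aside, over 17,607 computed steps in which one molecule becomes another, none larger than 26 non-hydrogen atoms, the middle one of the corrections is +0.1 kcal/mol; four in five stay between -1.6 kcal/mol and +3.1 kcal/mol; a step of an unknown class can go by the rule by the count of molecules: its electronic reaction energy alone, with a margin of 3.0 kcal/mol. +2.2 kcal/mol is the median correction of 166 counted steps of this one class; four in five of them lie from +1.3 kcal/mol to +3.2 kcal/mol; the step told here stands inside that range. For a further step of the class: add 2.2 kcal/mol to its electronic reaction energy to obtain the one in free energy; margin 1.0 kcal/mol, and at least four in five of the counted corrections lie that near the median; the two margins come from how far the corrections scatter; the error of the level itself is in neither. This step by the count of molecules: -22.9 kcal/mol unchanged, against -20.4 kcal/mol from the calculation, a gap of 2.5 kcal/mol, inside the count's margin of 3.0 kcal/mol. The class's rule, worked likewise: -22.9 kcal/mol plus 2.2 kcal/mol gives -20.7 kcal/mol, and that lies 0.3 kcal/mol from the computed -20.4 kcal/mol, inside the class's margin of 1.0 kcal/mol; on this step the class's rule is the closer of the two.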